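What can be read off the drawing before any number is asked for? The reactant `[H]/[N:3]=[CH:7]/[O:6][CH2:4][C:1]#[CH:9]` is a chain. N3 bears one hydrogen and is doubly bonded to C7, which also bears one hydrogen. C7 is singly bonded to O6, and O6 is bonded to the methylene carbon C4. C4 is attached to C1, and C1 is triply bonded to C9, a terminal alkyne carbon with one hydrogen. The product is `[CH:9](=[C:1]=[CH2:4])[NH:3][CH:7]=[O:6]`. To get there, N3-C9 forms and O6-C4 breaks. N3-C7 drops to a single bond and C7-O6 rises to a double bond. C4-C1 rises to a double bond, and the triple bond at C1-C9 is drawn as a double bond in the product. The six reacting atoms form a ring of six in the transition state.

What would one guess from this alone? A forecaster who saw only the structures expected a single ring-shaped transition state with no intermediate, so the path should run in one stage. The forecaster reasoned that the gain of a strong carbonyl group would give a large driving force, and that the transition state should therefore lie toward the reactant side. The forecaster judged the alkyne terminus to be a poor acceptor for the nitrogen, and it reasoned that the growing carbonyl group and the growing allene would help the carbon-oxygen bond to go. The breaking bond was therefore expected to change before the forming one. For the height, the forecaster thought that the pull of the carbonyl group should bring the usual figure for uncatalysed rearrangements of this family down, while the reluctant alkyne carbon should push it back up.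

Two conventions have to be fixed before anything can be checked. On the energies: barriers are counted from the minimum at the reactant end of the path; unless something else is named they are given in electronic energy, in the gas phase, at B3LYP-D3(BJ)/def2-SVP. On the bonds: by bond order is meant the Wiberg bond order in the IAO basis, by charge the IAO charge.

How do the two sigma bonds stand at the top of the profile? The calculation gives the following for the ring there: 31% into the stretch of the path in which the bonds change, the electronic energy at B3LYP-D3(BJ)/def2-SVP in the gas phase stands at 30.0 kcal/mol above the minimum at the reactant end of the path; N3-C9 is 1.89 Å long (bond order 0.45), O6-C4 is 1.52 Å long (0.80). On the place of that summit, the blind forecast that the transition state would be early holds: judged by how far the bond changes have come, the transition state is early.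

How high is it, then? The calculation gives a barrier of 30.0 kcal/mol in electronic energy above the minimum at the reactant end of the path at B3LYP-D3(BJ)/def2-SVP in the gas phase. On the same geometry the second method gives a barrier of 34.0 kcal/mol in electronic energy above the minimum at the reactant end of the path at ωB97M-V/def2-TZVP//B3LYP-D3(BJ)/def2-SVP in the gas phase. As for the estimate, the blind forecast of 29.0 kcal/mol for the barrier in electronic energy above the minimum at the reactant end of the path at B3LYP-D3(BJ)/def2-SVP in the gas phase came out 1.0 kcal/mol too low, which counts as a hit.

Which of the two sigma bonds moves on the reactant side of the other? According to the calculation, N3-C9 is half changed at 36% of the stretch of the path in which the bonds change, and O6-C4 is half changed at 64% of that stretch. On the sequence: the blind forecast that O6-C4 would change before N3-C9 along the path does not hold: along the path N3-C9 changes before O6-C4.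

What is left of the ring near the product end? The thing to look at is the gap between O6 and C4, and whether the nitrogen is settled on C9: 96% into the stretch of the path in which the bonds change, the electronic energy at B3LYP-D3(BJ)/def2-SVP in the gas phase stands at -1.1 kcal/mol above the minimum at the reactant end of the path; N3-C9 is 1.43 Å long (bond order 1.02), O6-C4 is 2.21 Å long (0.09).

Does anything interrupt the way between these points? On the form of the profile, the blind forecast that the path would run in one stage holds: the path has a single stage.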